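`CCC[NH2+:9][BH3-:6].C[N:2]=[CH2:5]`

H9-N2 and H6-C5 have to be made, and H9-N9 and B6-H6 have to be broken, in `CCC[NH2+:9][BH3-:6].C[N:2]=[CH2:5]>>CCC[NH:9][BH2:6].C[NH:2][CH3:5]`. The step drawn here, read from left to right, is a transfer of two hydrogens from an amine borane to an imine. The amine borane `[BH3-:6][NH2+:9]CCC` carries a propyl chain on N9, which also holds H9 and a second hydrogen and bears a formal positive charge. Its neighbour B6 bears a formal negative charge and holds H6 and two further hydrogens. The imine `[CH2:5]=[N:2]C` has a methyl group on N2 and a methylene end at C5, the two atoms joined by a double bond. H9 passes from N9 to N2, and H6 passes from B6 to C5. C5-N2 drops to a single bond. The products are `[BH2:6][NH:9]CCC`, uncharged, with one hydrogen on N9 and two on B6, and dimethylamine `C[NH:2][CH3:5]`, in which N2 holds the former H9 and C5 holds the former H6 as its third hydrogen. Barriers are heights above the separated molecules; a solvent model enters by single points alone, on the geometries optimised in the gas phase; the level is B3LYP-D3(BJ)/def2-SVP throughout, and the kind of energy is electronic. This step has a barrier of 5.4 kcal/mol in the gas phase and one of 10.4 kcal/mol in a conductor-like polarizable continuum model of toluene; that makes a shift of +5.0 kcal/mol. Taking the 117 counted steps of the class together, the median of the shifts is +5.2 kcal/mol, and +3.7 kcal/mol to +6.1 kcal/mol is the span of eight in ten; this step belongs to those counted and lies within that span. If a further step of this class is in question, add 5.2 kcal/mol to its barrier in the gas phase to estimate the one in the conductor-like model of toluene, in most cases within 1.5 kcal/mol (so far does the span reach from its median); the margin takes up the spread of the shift: how near a continuum model comes to a real solvent is another matter. On the present step 5.4 kcal/mol plus 5.2 kcal/mol comes out at 10.6 kcal/mol; computed in the conductor-like model of toluene, the barrier is 10.4 kcal/mol, so that 0.2 kcal/mol lies between the two, inside the margin; the barrier in the gas phase, left as it is, lies 5.0 kcal/mol from the value computed in the conductor-like model of toluene.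

How often such an estimate holds was counted on some computed cases of the class; for further cases it may hold less often.

This step's gas-phase barrier is better taken from ωB97M-V/def2-TZVP, which on the same geometries gives 14.4 kcal/mol.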